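A: The step as drawn: `[CH:2](/c1c(F)cc(cc1)F)=[CH:7]\C(=O)c1cc(NC(Nc2ccccc2)=O)ccc1.[CH:4]1[CH:5]=[CH:8]C[CH:9]=1>>c1cccc(c1)NC(=O)Nc1cccc(c1)C([C@H:7]1[C@@H:2]([C@H:8]2[CH:5]=[CH:4][C@@H:9]1C2)c1ccc(F)cc1F)=O`. On the alkene of the substrate, C7 carries the ketone carbonyl, which joins a benzene ring with a phenylurea group at its meta position. C2 carries a phenyl ring with fluorine at its ortho and para positions.

B: And the other partner?

A: In the cyclopentadiene, C8 is double-bonded to C5 and C4 to C9, C5-C4 is drawn single, and a methylene group links C8 and C9.

B: What has to change?

A: C2-C8 and C7-C9 are the new bonds. C7-C2, C8-C5 and C4-C9 each drop to a single bond, and C5-C4 becomes a double bond.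

A: This is a Diels-Alder reaction.

B: Which new bond has come further at the saddle point, C2-C8 or C7-C9?

A: C7-C9 at the transition state, 2.32 Å, is longer than C2-C8, 2.09 Å. GFN2-xTB provided the Wiberg bond orders and the charges. The new bonds show a bond order of 0.38 for C2-C8 in the transition structure and a bond order of 0.26 for C7-C9.

B: And the bonds of the two drawn partners?

A: The alkene bond has a bond order of 1.41 for C7-C2. The diene carbons show a bond order of 1.42 for C8-C5, a bond order of 1.40 for C5-C4 and a bond order of 1.48 for C4-C9.

B: Which partner gives electrons?

A: The cyclopentadiene has given up electron density at the saddle point, and the substrate has taken up electron density at the transition state.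

B: How high does the barrier lie?

A: A word on the energies: gas-phase electronic energy is meant, counted from the separated molecules. Both energies and geometries rest on OrbMol v2 (a neural network potential). The potential stands in for ωB97M-V with def2-TZVPD. A small network taught on like steps at the potential's target DFT level corrected both geometries and energies. The calculation gives an activation barrier of 11.3 kcal/mol. One starting conformer underlies the barrier.

B: And where does the step come out?

A: The step has a -27.1 kcal/mol reaction energy, between the separated, relaxed molecules of the two sides. The carbonyl group on the alkene lies under the diene (endo), and the other approach is not told here.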